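Look at the two molecules as drawn, and at what sits on the atoms that react: `[F:7][C:1][F:5].CC(C)(c1ccc([N+](=O)[O-])cc1)[C:6]#[CH:8]>>CC(C)(c1ccc([N+](=O)[O-])cc1)[C:6]1=[CH:8][C@@:1]1([F:7])[F:5]`. The step drawn here, read from left to right, is an addition of a singlet carbene to an alkyne (a cyclopropene forms).

What do you see on the left? One molecule is difluorocarbene: C1 carries F5 and F7, has two bonds in all, and neither of them goes to another carbon. The other molecule is a terminal alkyne, with C6 and C8 joined by a triple bond. What sits on those two carbons? C8 bears one hydrogen. C6 bears a carbon that has no hydrogen of its own, and that carbon holds two methyl groups and a benzene ring. The ring carries a nitro group para to the point of attachment. Which bonds have to change? C1 must reach both alkyne carbons, so two bonds form: C1-C8 and C1-C6. And the triple bond? C6-C8 drops to a double bond. What is new on the right? A three-membered ring, closed by those two new bonds. In it, C1 now bears F5, F7, C6 and C8. C8 bears its hydrogen, and C6 bears the carbon with the two methyl groups and the aryl ring.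

Measured from the separated molecules, the two barriers share one level, B3LYP-D3(BJ)/def2-SVP in the gas phase, which also gave geometries and harmonic frequencies; in this class two molecules meet at the saddle point. The energy that vibrations keep at absolute zero, the zero-point energy, differs between starting point and saddle point: that difference is added to the electronic barrier. A correction of +0.8 kcal/mol leads from this step's barrier of 4.1 kcal/mol in electronic energy to 4.9 kcal/mol with zero-point energy. 94 steps of the class are counted: their median correction is +0.8 kcal/mol, and four of five run from +0.6 kcal/mol to +0.9 kcal/mol; this step's correction lies inside that range. The rule to carry over: electronic barrier plus 0.8 kcal/mol gives the barrier with zero-point energy, within 0.2 kcal/mol for at least four in five counted steps. Applied here the rule yields 4.9 kcal/mol, the calculation 4.9 kcal/mol; that leaves 0.0 kcal/mol, which is inside the margin. This step's electronic barrier is better taken from ωB97M-V/def2-TZVP, which on the same geometries gives 11.4 kcal/mol.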